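Exam question: trace the step `COC(=O)C[N+:7](=[CH2:9])[O-:8].C[C:4](CO)=[CH2:6]>>COC(=O)C[N:7]1[CH2:9][CH2:6][C@:4](C)(CO)[O:8]1` along its path, and state where its transition state lies and how high its barrier stands.

Answer: the structures come first. In `COC(=O)C[N+:7](=[CH2:9])[O-:8]` the nitrogen N7 carries the positive formal charge, and O8, bonded to it, carries the negative one. C9 is a methylene end, doubly bonded to N7. The third substituent on N7 is a methylene carbon, and the ester group sits on that carbon, one atom away from N7. So the ester group stands on no atom that reacts. In `C[C:4](CO)=[CH2:6]` the double bond joins C6, a methylene end with two hydrogens, to C4, which bears a methyl group and a hydroxymethyl group and has no hydrogen. The product `COC(=O)C[N:7]1[CH2:9][CH2:6][C@:4](C)(CO)[O:8]1` carries no formal charge and holds a ring of five atoms. Read round that ring, the atoms are N7, C9, C6, C4 and O8, with the ester-bearing carbon still on N7 and the methyl and hydroxymethyl groups still on C4. Two bonds form, C9-C6 and O8-C4, so the methylene end of one partner meets the methylene end of the other, and the oxygen meets the carbon with the two groups. C9-N7 drops to a single bond. C6-C4 drops to a single bond.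

As drawn, from left to right, this step is a 1,3-dipolar cycloaddition of a nitrone to an alkene.

Energies and bond orders now enter. Unless something else is named, barriers are counted from the complex of the two partners and given in electronic energy, in the gas phase, at B3LYP-D3(BJ)/def2-SVP. The bond orders are of Wiberg's kind, in the IAO basis.

Where does the transition state lie on the way from these partners to the ring? 42% of the stretch of the path in which the bonds change lies before the transition state. The atoms to look at there are C9, C6, O8 and C4, and 42% into the stretch of the path in which the bonds change, the electronic energy at B3LYP-D3(BJ)/def2-SVP in the gas phase stands at 13.2 kcal/mol above the complex of the two partners; C9-C6 is 2.06 Å long (bond order 0.46), O8-C4 is 2.31 Å long (0.26).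

How high is the barrier at this saddle point? The calculation gives a barrier that comes to 13.2 kcal/mol above the complex of the two partners, in electronic energy at B3LYP-D3(BJ)/def2-SVP in the gas phase. Beside it stands a barrier that comes to 17.4 kcal/mol above the complex of the two partners, in electronic energy at ωB97M-V/def2-TZVP//B3LYP-D3(BJ)/def2-SVP in the gas phase.

Is this transition state early or late? Early or late is judged here by the bond orders: on average the two forming bonds have come 37% of their way at the transition state (early under 40%, late over 60%), which makes it early; the place on the way, in per cent of the stretch, is a second measure. The path runs in one stage.

How long are C9-C6 and O8-C4 at the close of the stretch in which the bonds change? 99% into the stretch of the path in which the bonds change, the electronic energy at B3LYP-D3(BJ)/def2-SVP in the gas phase stands at 15.5 kcal/mol below the complex of the two partners; C9-C6 is 1.55 Å long (bond order 0.97), O8-C4 is 1.62 Å long (0.81).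

From the point at 99% of that stretch the energy has 5.9 kcal/mol yet to fall to the minimum at the product end of the path. The calculation finds a reaction energy of -21.4 kcal/mol between the minima at the two ends of the path, in electronic energy at B3LYP-D3(BJ)/def2-SVP in the gas phase.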